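I start from the reaction as drawn: `COc1cccc([C:6]2=[CH:5][CH2:9][C:8](=[O:4])[C@H:3]2C)c1>>COc1cccc(/[C:6]([CH:5]=[CH2:9])=[CH:3]/C)c1.[C-:8]#[O+:4]`. The ring on the left has five carbons: C3, C6, C5, C9 and C8. C8 is the carbonyl carbon, double-bonded to O4, and its ring neighbours are C3 and C9. C3 carries a methyl group and a hydrogen. C9 is a methylene. C5 carries one hydrogen and is double-bonded to C6. C6 carries the methoxyphenyl ring.

Now the right side. C8 and O4 leave as carbon monoxide, so C9-C8 breaks and C3-C8 breaks. Two bonds break and none forms. C9-C5 rises to a double bond. C6-C3 rises to a double bond. C5-C6 drops to a single bond, and C8-O4 rises to a triple bond. That leaves a diene with the methoxyphenyl ring on C6 and the methyl group on C3. As drawn, from left to right, this step is a cheletropic loss of carbon monoxide from a cyclic ketone to a diene.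

I fix the geometries now. The saddle point and the minima on both sides were optimised at B3LYP-D3(BJ)/def2-SVP, and every other level here is a single point on those geometries. How high is the saddle point? What does the whole step cost? How far do these numbers differ from level to level?

What follows is electronic energy at B3LYP-D3(BJ)/def2-SVP in the gas phase wherever nothing else is named, with each barrier counted from the reactant at its lowest located minimum. The calculation gives a 58.0 kcal/mol barrier in electronic energy above the reactant at its lowest located minimum at B3LYP-D3(BJ)/def2-SVP in the gas phase. For the whole step I note a 31.8 kcal/mol reaction energy in electronic energy between the separate, relaxed molecules of the two sides at B3LYP-D3(BJ)/def2-SVP in the gas phase.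

I go through the single points one functional after another. My list opens with a 57.9 kcal/mol barrier in electronic energy above the reactant at its lowest located minimum at M06-2X/def2-TZVP//B3LYP-D3(BJ)/def2-SVP in the gas phase. The step itself comes with a 25.6 kcal/mol reaction energy in electronic energy between the separate, relaxed molecules of the two sides at M06-2X/def2-TZVP//B3LYP-D3(BJ)/def2-SVP in the gas phase. Going from B3LYP-D3(BJ)/def2-SVP to M06-2X/def2-TZVP//B3LYP-D3(BJ)/def2-SVP, in electronic energy in the gas phase, moves the barrier, counted from the reactant at its lowest located minimum, by 0.1 kcal/mol, which counts as about the same.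

Next I write down a 61.0 kcal/mol barrier in electronic energy above the reactant at its lowest located minimum at PBE0-D3(BJ)/def2-TZVP//B3LYP-D3(BJ)/def2-SVP in the gas phase. Beside it goes a 36.2 kcal/mol reaction energy in electronic energy between the separate, relaxed molecules of the two sides at PBE0-D3(BJ)/def2-TZVP//B3LYP-D3(BJ)/def2-SVP in the gas phase. Going from B3LYP-D3(BJ)/def2-SVP to PBE0-D3(BJ)/def2-TZVP//B3LYP-D3(BJ)/def2-SVP, in electronic energy in the gas phase, raises the barrier, counted from the reactant at its lowest located minimum, by 3.0 kcal/mol.

The third entry is a 60.2 kcal/mol barrier in electronic energy above the reactant at its lowest located minimum at ωB97M-V/def2-TZVP//B3LYP-D3(BJ)/def2-SVP in the gas phase. Its partner for the step is a 26.8 kcal/mol reaction energy in electronic energy between the separate, relaxed molecules of the two sides at ωB97M-V/def2-TZVP//B3LYP-D3(BJ)/def2-SVP in the gas phase. Going from B3LYP-D3(BJ)/def2-SVP to ωB97M-V/def2-TZVP//B3LYP-D3(BJ)/def2-SVP, in electronic energy in the gas phase, raises the barrier, counted from the reactant at its lowest located minimum, by 2.2 kcal/mol.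

The last two names carry one functional with two basis sets. Here I find a 62.3 kcal/mol barrier in electronic energy above the reactant at its lowest located minimum at ωB97X-D/def2-TZVP//B3LYP-D3(BJ)/def2-SVP in the gas phase, and for the step a 29.6 kcal/mol reaction energy in electronic energy between the separate, relaxed molecules of the two sides at ωB97X-D/def2-TZVP//B3LYP-D3(BJ)/def2-SVP in the gas phase. Going from B3LYP-D3(BJ)/def2-SVP to ωB97X-D/def2-TZVP//B3LYP-D3(BJ)/def2-SVP, in electronic energy in the gas phase, raises the barrier, counted from the reactant at its lowest located minimum, by 4.3 kcal/mol.

One entry remains. It holds a 62.6 kcal/mol barrier in electronic energy above the reactant at its lowest located minimum at ωB97X-D/6-311+G(d,p)//B3LYP-D3(BJ)/def2-SVP in the gas phase. For the step I note a 30.5 kcal/mol reaction energy in electronic energy between the separate, relaxed molecules of the two sides at ωB97X-D/6-311+G(d,p)//B3LYP-D3(BJ)/def2-SVP in the gas phase. Going from B3LYP-D3(BJ)/def2-SVP to ωB97X-D/6-311+G(d,p)//B3LYP-D3(BJ)/def2-SVP, in electronic energy in the gas phase, raises the barrier, counted from the reactant at its lowest located minimum, by 4.6 kcal/mol.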